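`CC(C)(C)O[C@H:3]1[CH:5]=[CH:6][CH2:8]1>>CC(C)(C)O/[CH:3]=[CH:5]/[CH:6]=[CH2:8]`

`c1cc([C@H:3]2[CH:5]=[CH:6][CH2:8]2)ccn1>>c1cc(/[CH:3]=[CH:5]/[CH:6]=[CH2:8])ccn1`

Each of the two reactions drawn here, read from left to right, is an electrocyclic ring opening of a cyclobutene.

As a bench chemist I start with the part both drawings share: a four-membered carbon ring with one double bond, and one substituent on the ring. In the tert-butoxy member and the 4-pyridyl member alike, the ring runs C3, C5, C6, C8 and back to C3. The double bond lies between C5 and C6, and C8 is a plain methylene carbon. One bond breaks, C3-C8, the single bond opposite C5-C6, and no new atom-to-atom connection forms. C3-C5 rises to a double bond. C6-C8 rises to a double bond. C5-C6 drops to a single bond. The one group that differs sits on C3, which is an end of the breaking bond. The tert-butoxy member has an oxygen there, and that oxygen carries a carbon with three methyl groups. The 4-pyridyl member has a pyridine ring there, attached through the ring carbon opposite the nitrogen. Each product is an open-chain diene with that group on C3 and a terminal methylene at C8, and the group and C6 are drawn trans across C3-C5.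

All barriers here are electronic energies in the gas phase; either member's barrier starts from the reactant at its lowest located minimum; a gap is called only where it is larger than 1.0 kcal/mol; one set of geometries, from B3LYP-D3(BJ)/def2-SVP, serves both levels.

At B3LYP/def2-SVP one finds a barrier of 23.3 kcal/mol for the tert-butoxy member and of 28.0 kcal/mol for the 4-pyridyl member; between the two lies a gap of 4.7 kcal/mol, the tert-butoxy member being the lower.

The tert-butoxy member comes to a barrier of 23.4 kcal/mol at B3LYP-D3(BJ)/def2-SVP, the 4-pyridyl member to one of 28.1 kcal/mol, a gap of 4.7 kcal/mol with the tert-butoxy member as the lower.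

From B3LYP/def2-SVP to B3LYP-D3(BJ)/def2-SVP the tert-butoxy member's barrier moves by +0.1 kcal/mol and the 4-pyridyl member's by +0.1 kcal/mol; the gap, the 4-pyridyl member's barrier less the tert-butoxy member's, stays at +4.7 kcal/mol: unchanged to the tenth.

For the 177 pairs counted in this class, which 120 reactions make up, the sizes of the moves have these medians: 0.7 kcal/mol for a barrier, 0.1 kcal/mol for a gap; for eight of ten gaps the move is 0.8 kcal/mol or less; of the 113 pairs whose gap is called at B3LYP/def2-SVP, the order at B3LYP-D3(BJ)/def2-SVP is the same in 107, the reverse in none and too close to call in 6; the count takes in this pair too.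

If a further pair of this class is in question, the estimate of the gap at B3LYP-D3(BJ)/def2-SVP is the gap at B3LYP/def2-SVP, to within 0.8 kcal/mol in eight cases of ten; a single barrier is another matter: its median move, 0.7 kcal/mol, is at least twice the gap's, 0.1 kcal/mol; how true either level is lies outside these numbers.

For this pair the gap's move is 0.0 kcal/mol: within the 0.8 kcal/mol that covers eight cases of ten; the pair's order holds: the tert-butoxy member has the lower barrier at B3LYP/def2-SVP and at B3LYP-D3(BJ)/def2-SVP.

How often such an estimate holds was counted on some computed cases of the class; for further cases it may hold less often.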